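`COC/[CH:1]=[CH:5]/[CH:4]=[CH2:6].O=C1OC(=O)[CH:3]=[CH:7]1>>COC[C@H:1]1[CH:5]=[CH:4][CH2:6][C@H:7]2C(=O)OC(=O)[C@@H:3]12`

`C/[CH:1]=[CH:5]/[CH:4]=[CH2:6].O=C1OC(=O)[CH:3]=[CH:7]1>>C[C@@H:1]1[CH:5]=[CH:4][CH2:6][C@@H:7]2C(=O)OC(=O)[C@H:3]12`

Taken from left to right as drawn, the one reaction is a Diels-Alder reaction and so is the other.

In both the methoxymethyl member and the methyl member, the left-hand side holds the same five-membered cyclic anhydride, in which C3 and C7 are joined by a double bond and each is bonded to a carbonyl carbon of the ring. Its partner on that side is an open-chain diene with the carbon sequence C1, C5, C4, C6, drawn with double bonds at C5-C1 and C6-C4 and a single bond at C4-C5. The right-hand side of each reaction is one molecule: a six-membered carbon ring of C1, C5, C4, C6, C7 and C3, fused along C7-C3 to the anhydride ring. C6-C7 and C1-C3 are the two new bonds. C5-C1 drops to a single bond, C6-C4 drops to a single bond and C7-C3 drops to a single bond, while C4-C5 rises to a double bond. The changed group stands directly on C1, an atom whose bonds change, on both sides: C1 is a diene end on the left and a ring carbon on the right. In the methoxymethyl member, a methylene carbon of the group is bonded to C1 and bears the ether oxygen, one atom removed from C1; in the methyl member, the group is a single carbon on C1.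

Only the level changes; the reaction energies stay electronic and in the gas phase; both reaction energies are defined alike: the difference between the separate, relaxed molecules of the two sides, with the left-hand side subtracted; structures are not part of the comparison: reactants and products are those optimised at B3LYP-D3(BJ)/def2-SVP for both levels; which member has the lower, that is the more negative, reaction energy is said only for differences above 1.0 kcal/mol.

The methoxymethyl member has a reaction energy of -46.6 kcal/mol at M06-2X/def2-TZVP, the methyl member one of -42.8 kcal/mol; the difference comes to 3.8 kcal/mol, and the lower value belongs to the methoxymethyl member.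

Taken at ωB97M-V/def2-TZVP, the reaction energy is -49.2 kcal/mol in the methoxymethyl member's case and -45.3 kcal/mol in the methyl member's, so that the methoxymethyl member lies 3.9 kcal/mol lower.

On paper, the methyl member's reaction forwards and the methoxymethyl member's backwards add up to an exchange, whose energy is the methyl member's reaction energy less the methoxymethyl member's.

The shifts from M06-2X/def2-TZVP to ωB97M-V/def2-TZVP are -2.6 kcal/mol (the methoxymethyl member) and -2.5 kcal/mol (the methyl member); the difference between the two changes by 0.1 kcal/mol, from +3.8 kcal/mol to +3.9 kcal/mol.

In this class, where 3,579 pairs of 3,823 reactions are counted, one reaction energy shifts by 2.6 kcal/mol and a pair's difference by 0.2 kcal/mol (median sizes); in eight pairs out of ten the difference changes by 0.4 kcal/mol at most; for the 2,149 pairs that can be ranked at M06-2X/def2-TZVP, the ranking at ωB97M-V/def2-TZVP is the same in 2,058, reversed in none and too close to call in 91; that count includes this pair.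

Looking ahead to the next pair of this class, estimate the difference at ωB97M-V/def2-TZVP by the one at M06-2X/def2-TZVP; eight times out of ten the two lie within 0.4 kcal/mol; the lower member stays the lower in 2,058 of 2,149 pairs that can be ranked; single reaction energies are shifted at least twice as much, 2.6 kcal/mol against 0.2 kcal/mol in the median; whether either level is right in itself, these counts do not say.

For this pair the rule is off by 0.1 kcal/mol, a miss within the 0.4 kcal/mol that covers eight pairs in ten; the methoxymethyl member stays the lower member, at M06-2X/def2-TZVP and at ωB97M-V/def2-TZVP.

How often such an estimate holds was counted on some computed cases of the class; for further cases it may hold less often.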